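What the forecaster could see: the structures, the bonds that change, the level, the medium and what was asked. What it could not see: any number of the calculation.

The reaction as drawn is `O[CH:8]=[O:7].C[CH2:2]N/[CH:1]=[CH:3]/O>>C[CH:2]1N[CH:1]1[CH:3](O)[CH:8](O)[OH:7]`. Partner A is `C[CH2:2]N/[CH:1]=[CH:3]/O`, which bears C1, C2, C3 and H2, and partner B is `[O:7]=[CH:8]O`, which bears O7 and C8. In partner A, C2 is the ethyl carbon next to nitrogen, and it carries H2 and a methyl group. C1 is the other carbon on that nitrogen. It is double-bonded to C3, and C3 carries a hydroxyl group. In partner B, C8 carries a hydroxyl group and is double-bonded to O7. Three bonds form: C1-C2, which closes a three-membered ring with nitrogen, then C8-C3 and O7-H2. C2-H2 breaks. C8-O7 and C3-C1 drop to single bonds.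

The forecaster argued that H2 would have to leave what it mistook for an unactivated carbon (C2 is in fact α to nitrogen) and cross a long arc to O7. It thought that closing the small ring would demand severe bending at C1 and C2. The forecaster reasoned that a contorted geometry should make the step costly. For C1-C2 it expected a partial bond that would still be long. For O7-H2 the forecaster expected a distance somewhat beyond a normal hydroxyl bond, with the hydrogen already moved toward oxygen. The forecaster judged that the step should be strongly uphill in electronic energy. It concluded that the transition state should be late.

Now the saddle point. In the calculation it has a single imaginary frequency of 836i cm-1, and the path runs in one stage. Of the stretching of the four forming and breaking bonds in the imaginary mode, O7-H2 makes up 61%; of the stretching of the four forming and breaking bonds in the imaginary mode, C2-H2 makes up 32%.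

On the ring side, the optimised structure has a C1-C2 distance of 1.88 Å at the transition state. The forecast of 2.05 Å for C1-C2 is 0.17 Å longer than the calculated value. The hydrogen's new partner comes next, with an O7-H2 distance of 1.50 Å. The forecast of 1.25 Å for O7-H2 is 0.25 Å shorter than the calculated value. The other two bonds of the set stand at a C8-C3 distance of 1.61 Å and a C2-H2 distance of 1.24 Å.

On to the energy: barriers are counted from the complex of the two partners; unless something else is named they are given in electronic energy, in the gas phase, at ωB97M-V/def2-TZVP//B3LYP-D3(BJ)/def2-SVP. For the cost of reaching the saddle point from the free molecules, the 82.6 kcal/mol of electronic energy to distort partner A, the 48.4 kcal/mol of electronic energy to distort partner B and the electronic interaction energy of -68.8 kcal/mol between them add up to the barrier of 62.2 kcal/mol in electronic energy above the separated molecules at B3LYP-D3(BJ)/def2-SVP in the gas phase. For the two ends of the path, the calculation has a reaction energy in electronic energy between the minima at the two ends of the path at ωB97M-V/def2-TZVP//B3LYP-D3(BJ)/def2-SVP in the gas phase that comes to 20.9 kcal/mol. The climb comes out as a barrier of 76.3 kcal/mol in electronic energy above the complex of the two partners at ωB97M-V/def2-TZVP//B3LYP-D3(BJ)/def2-SVP in the gas phase. The blind forecast of 65.0 kcal/mol for the barrier in electronic energy above the complex of the two partners at ωB97M-V/def2-TZVP//B3LYP-D3(BJ)/def2-SVP in the gas phase lies 11.3 kcal/mol under the calculated value.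

What remains is how far each bond has come. Charges are IAO charges and bond orders are Wiberg bond orders in the IAO basis, at B3LYP-D3(BJ)/def2-SVP. On the frontier orbitals, the gap from the HOMO of partner B to the LUMO of partner A at B3LYP-D3(BJ)/def2-SVP, 9.2 eV, is larger than the gap from the HOMO of partner A to the LUMO of partner B at B3LYP-D3(BJ)/def2-SVP, 4.9 eV. Partner A has given up 0.50 e of charge at the transition state, and partner B has taken up 0.50 e of charge at the transition state.

The three new bonds stand at a C1-C2 bond order of 0.38 at the transition state, an O7-H2 bond order of 0.25 and a C8-C3 bond order of 0.82. The bond to be broken has a C2-H2 bond order of 0.60. The two double bonds of the drawing have a C8-O7 bond order of 1.25 and a C3-C1 bond order of 1.08.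

Bond by bond, C8-C3 has made 86% of its change in bond order, while C1-C2 has made 39% of its change in bond order. On the hydrogen's route, C2-H2 has made 35% of its change in bond order, and O7-H2 has made 29% of its change in bond order. Along the path C8-C3 changes before C1-C2. The four forming and breaking bonds have made 47% of their change in bond order on average at the transition state. The blind forecast that the transition state would be late does not hold: the saddle point is central.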